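Look at the two reactants as drawn, `[H]/[N:2]=[CH:1]/CC` and `C=[C:3](C)[CH2:4][OH:9]`. On the imine, C1 carries an ethyl group and a hydrogen, and N2 carries one hydrogen. On the alcohol, C3 is an alkene carbon: it bears a methyl group, a double bond to a terminal methylene, and the methylene C4, which carries the hydroxyl group O9-H9.

What has to change? Compare with the products `[O:9]=[CH2:4]` and `C=[C:3](C)[CH:1](CC)[NH2:2]`. C3-C1 forms and H9-N2 forms. C4-C3 breaks and O9-H9 breaks. C4-O9 rises to a double bond, and C1-N2 drops to a single bond. Count the reacting atoms and you find six, C1, N2, H9, O9, C4 and C3, and they form a ring of six atoms at the transition state.

What would you expect from the structures alone? The forecaster reasoned that C3 is an alkene carbon whose double bond would lend no help to the transfer. It reasoned that C3 would find scant stabilisation between C4 and C1, so the barrier should be high. The forecaster thought the handing of H9 from O9 to N2 would be the easy component. It expected H9 to sit largely on N2 at the transition state, and it expected C3-C1 to be long there. The forecaster concluded that H9-N2 would be the bond further along.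

The RGD1 data set reports no path followed from this saddle point at a DFT level; it assigned the saddle point to this reaction with a trained classifier. The saddle point and the energies are the set's: electronic energies at B3LYP-D3/TZVP in the gas phase, each side as the set optimised it, each molecule on its own. Ours, at B3LYP-D3(BJ)/def2-SVP on the set's geometries, are the bond orders (Wiberg, IAO basis) and the IAO charges.

How long are the four bonds at the saddle point? The optimised structure has C3-C1 at 2.05 Å and H9-N2 at 1.06 Å and C4-C3 at 1.83 Å and O9-H9 at 1.58 Å at the transition state. Take the new carbon-carbon contact: the forecast of 2.10 Å for C3-C1 was 0.05 Å too long, which counts as a hit. The forecast of 1.10 Å for H9-N2 was 0.04 Å too long, which counts as a hit.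

How far has each bond come? On the two forming bonds, C3-C1 has made 46% of its change in bond order, and H9-N2 has made 79% of its change in bond order. For the two breaking bonds, C4-C3 has made 38% of its change in bond order, and O9-H9 has made 82% of its change in bond order. Set the forming pair side by side: the blind forecast that H9-N2 would be further along than C3-C1 at the transition state holds: H9-N2 is further along than C3-C1 at the transition state. The bond orders say the same of the breaking pair, where the bond order of C4-C3 at the transition state, 0.62, is larger than that of O9-H9, 0.16. Where does that place the saddle point as a whole? On average the four forming and breaking bonds stand at 61% of their change in bond order at the transition state, and the saddle point is late.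

Now you may ask how high the climb is. The calculation finds a barrier of 45.1 kcal/mol above the separate reactants. As to that height, the blind forecast of 60.0 kcal/mol for the barrier was 14.9 kcal/mol too high. How do the two sides compare? They differ by a reaction energy that comes to -0.2 kcal/mol. For the way back, you have a reverse barrier of 45.3 kcal/mol above the separate products. A second calculation, at the more reliable ωB97M-V/def2-TZVP//B3LYP-D3(BJ)/def2-SVP and with each molecule at its lowest located minimum, gives this step a forward barrier of 54.8 kcal/mol.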